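`O=[N+]([O-])[C:7]1=[CH:8]CCC1.CC(C)[C:5](=[O:9])[O:2][OH:6]`

A nitro group sits on C7 of the alkene in `O=[N+]([O-])[C:7]1=[CH:8]CCC1.CC(C)[C:5](=[O:9])[O:2][OH:6]>>O=[N+]([O-])[C@:7]12CCC[C@H:8]1[O:6]2.CC(C)[C:5]([OH:9])=[O:2]`, and C8, the other end of the double bond C7-C8, carries one hydrogen. On the other partner, C5 bears an isopropyl group and the carbonyl oxygen O9, and its single-bonded oxygen O2 is tied to O6, which carries H6. The step drawn here, read from left to right, is an epoxidation of an alkene by a peracid (the Prilezhaev reaction). C7-O6 and C8-O6 form, O6-O2 and O6-H6 break, and H6-O9 forms. Along the way C7-C8 drops to a single bond, C5-O9 drops to a single bond and O2-C5 rises to a double bond.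

The forecaster reasoned that the delivery of oxygen to the alkene was an electrophilic attack. It expected the nitro group on C7 to pull density out of the double bond and to raise the barrier above that of simple alkyl-substituted alkenes. The forecaster judged that a weak peroxide bond would be exchanged for two strong carbon-oxygen bonds and a carboxylic acid. The price should be the pi bond and the new three-membered ring. The forecaster thought the nitro group would do little to this balance. It expected a strongly exothermic step.

For what follows, unless something else is named, an energy here is an electronic energy at ωB97M-V/def2-TZVP on geometries from B3LYP-D3(BJ)/def2-SVP in the gas phase and a barrier is counted from the separated molecules. The climb to the saddle point comes out as a 26.7 kcal/mol barrier in electronic energy above the separated molecules at ωB97M-V/def2-TZVP//B3LYP-D3(BJ)/def2-SVP in the gas phase. The blind forecast of 28.0 kcal/mol for the barrier in electronic energy above the separated molecules at ωB97M-V/def2-TZVP//B3LYP-D3(BJ)/def2-SVP in the gas phase came out 1.3 kcal/mol too high, which counts as a hit.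

The first correction yields a 26.2 kcal/mol barrier in electronic energy with zero-point energy above the separated molecules at ωB97M-V/def2-TZVP//B3LYP-D3(BJ)/def2-SVP in the gas phase. Next comes a 26.2 kcal/mol barrier in enthalpy above the separated molecules at ωB97M-V/def2-TZVP//B3LYP-D3(BJ)/def2-SVP in the gas phase. The step to free energy brings a 38.2 kcal/mol barrier in free energy (harmonic, 1 atm) above the separated molecules at ωB97M-V/def2-TZVP//B3LYP-D3(BJ)/def2-SVP in the gas phase. A new treatment of the low modes gives a 39.5 kcal/mol barrier in free energy (low modes after Grimme, 1 atm) above the separated molecules at ωB97M-V/def2-TZVP//B3LYP-D3(BJ)/def2-SVP in the gas phase. The standard state of a free energy names the reference at which each species is counted: for a dissolved species a fixed concentration, for a gas a fixed pressure. Referred to a fixed concentration, the saddle point has a 36.3 kcal/mol barrier in free energy (harmonic, 1 M) above the separated molecules at ωB97M-V/def2-TZVP//B3LYP-D3(BJ)/def2-SVP in the gas phase. The same reference with the other treatment of the low modes gives a 37.7 kcal/mol barrier in free energy (low modes after Grimme, 1 M) above the separated molecules at ωB97M-V/def2-TZVP//B3LYP-D3(BJ)/def2-SVP in the gas phase.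

The geometries can also stay untouched while the method changes: with the saddle point and the minima on both sides kept as optimised at B3LYP-D3(BJ)/def2-SVP, the barrier in electronic energy above the separated molecules in the gas phase comes to 13.4 kcal/mol at B3LYP-D3(BJ)/def2-SVP, 16.4 kcal/mol at B3LYP-D3(BJ)/def2-TZVP, 28.0 kcal/mol at M06-2X/6-31G(d), 26.6 kcal/mol at ωB97X-D/def2-TZVP and 26.7 kcal/mol at ωB97M-V/def2-TZVP. With B3LYP-D3(BJ)/def2-SVP as the reference, B3LYP-D3(BJ)/def2-TZVP//B3LYP-D3(BJ)/def2-SVP gives a barrier, counted from the separated molecules, that is 3.0 kcal/mol higher, in electronic energy in the gas phase. Likewise, with B3LYP-D3(BJ)/def2-SVP as the reference, M06-2X/6-31G(d)//B3LYP-D3(BJ)/def2-SVP gives a barrier, counted from the separated molecules, that is 14.6 kcal/mol higher, in electronic energy in the gas phase. In the same comparison, with B3LYP-D3(BJ)/def2-SVP as the reference, ωB97X-D/def2-TZVP//B3LYP-D3(BJ)/def2-SVP gives a barrier, counted from the separated molecules, that is 13.2 kcal/mol higher, in electronic energy in the gas phase.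

Continuum media come last: going from the gas phase to a conductor-like polarizable continuum model of acetonitrile at B3LYP-D3(BJ)/def2-SVP, in electronic energy, moves the barrier, counted from the separated molecules, by 0.2 kcal/mol: the two values count as about the same. Likewise, going from the gas phase to the SMD (solvation model based on density) continuum model of acetonitrile at B3LYP-D3(BJ)/def2-SVP, in electronic energy, moves the barrier, counted from the separated molecules, by 0.6 kcal/mol: the two values count as about the same. With the other solvent, going from the gas phase to a conductor-like polarizable continuum model of toluene at B3LYP-D3(BJ)/def2-SVP, in electronic energy, moves the barrier, counted from the separated molecules, by 0.0 kcal/mol: the two values count as about the same. Finally, going from the gas phase to the SMD (solvation model based on density) continuum model of toluene at B3LYP-D3(BJ)/def2-SVP, in electronic energy, raises the barrier, counted from the separated molecules, by 1.2 kcal/mol.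

The path closes with a reaction energy that comes to -52.9 kcal/mol in electronic energy between the minima at the two ends of the path at ωB97M-V/def2-TZVP//B3LYP-D3(BJ)/def2-SVP in the gas phase. Its counterpart is a reaction energy that comes to -50.5 kcal/mol in electronic energy between the minima at the two ends of the path at B3LYP-D3(BJ)/def2-SVP in the gas phase. The full step has a reaction energy that comes to -51.5 kcal/mol in electronic energy between the separate, relaxed molecules of the two sides at ωB97M-V/def2-TZVP//B3LYP-D3(BJ)/def2-SVP in the gas phase. The blind forecast of -51.0 kcal/mol for the reaction energy in electronic energy between the separate, relaxed molecules of the two sides at ωB97M-V/def2-TZVP//B3LYP-D3(BJ)/def2-SVP in the gas phase came out 0.5 kcal/mol too high, which counts as a hit.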